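Both paths start from the same two molecules, the alkyne `C[Si](C)(C)CC[C:4]#[CH:1]` and the sulfenic acid `C[S:6][OH:8]`. C1 is the terminal carbon of the triple bond and carries one hydrogen; C4 is the internal carbon and carries the chain that ends in the trimethylsilyl group. S6 bears a methyl group and O8, and O8 bears H8. In each path the O8-H8 bond breaks, H8 passes to one carbon of the triple bond, and S6 bonds to the other carbon, in the same step. The carbon-carbon triple bond is drawn as a double bond in each product, and the sulfur-oxygen link, single in the sulfenic acid, is drawn double there.

The fork lies in the assignment of the two carbons. The paths take their names from the carbon that receives sulfur: the terminal carbon is the less substituted one, the internal carbon the more substituted one. On the terminal-carbon path, C1-S6 and C4-H8 form: `C[Si](C)(C)CC[C:4]#[CH:1].C[S:6][OH:8]>>C[Si](C)(C)CC/[CH:4]=[CH:1]/[S@:6](C)=[O:8]`. In its product, `C[S@:6](=[O:8])/[CH:1]=[CH:4]/CC[Si](C)(C)C`, sulfur and the chain stand on different carbons, each of which carries one hydrogen. On the internal-carbon path, C4-S6 and C1-H8 form: `C[Si](C)(C)CC[C:4]#[CH:1].C[S:6][OH:8]>>C[Si](C)(C)CC[C:4](=[CH2:1])[S@@:6](C)=[O:8]`. In its product, `[CH2:1]=[C:4](CC[Si](C)(C)C)[S@@:6](C)=[O:8]`, sulfur and the chain share C4, and C1 is a methylene end with two hydrogens. Three questions are open. How far have the bonds come at each transition state? How high is each barrier above the shared starting molecules? What differs between the two transition states?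

By bond order is meant the Wiberg bond order in the IAO basis, by charge the IAO charge, at B3LYP-D3(BJ)/def2-SVP. The terminal-carbon path passes through a transition state with C4-H8 at 1.44 Å and C1-S6 at 2.35 Å and O8-H8 at 1.17 Å at the transition state of the sulfur at less substituted carbon path. As for the hydrogen in transit, O8-H8 and C4-H8 are about equally far along at the transition state of the sulfur at less substituted carbon path. The optimised saddle point of the internal-carbon path has C1-H8 at 1.44 Å and C4-S6 at 2.39 Å and O8-H8 at 1.17 Å at the transition state of the sulfur at more substituted carbon path. For its hydrogen in transit, at the transition state of the sulfur at more substituted carbon path, O8-H8 and C1-H8 are about equally far along. On the position of these saddle points along the two paths, the transition state is central in both paths.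

The energies come next. The setting, unless another is named: electronic energy, ωB97M-V/def2-TZVP//B3LYP-D3(BJ)/def2-SVP, the gas phase; a barrier is measured from the separated molecules. How high is each barrier? From the sulfur at more substituted carbon path to the sulfur at less substituted carbon path the barrier in electronic energy above the separated molecules at ωB97M-V/def2-TZVP//B3LYP-D3(BJ)/def2-SVP in the gas phase goes up by 3.0 kcal/mol, from 12.5 kcal/mol to 15.5 kcal/mol. For the fork itself, the sulfur at more substituted carbon path is favoured over the sulfur at less substituted carbon path, of the paths computed. The two products are isomers of one another. Set side by side, the reaction energy in electronic energy between the separate, relaxed molecules of the two sides at ωB97M-V/def2-TZVP//B3LYP-D3(BJ)/def2-SVP in the gas phase on the sulfur at more substituted carbon path, -31.3 kcal/mol, and that on the sulfur at less substituted carbon path, -30.6 kcal/mol, are about the same.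

What sets the two transition states apart? Take the departing hydrogen and its oxygen: the two paths are about the same in the O8-H8 distance, the charge on O8 and the charge on H8, all at the transition state. The carbons of the former triple bond are the next place to look. Where sulfur bonds to C1 and H8 passes to C4, the calculation assigns -0.16 e on C4 at the transition state of the sulfur at less substituted carbon path and -0.23 e on C1. With the roles of the two carbons exchanged, the saddle point carries -0.01 e on C4 at the transition state of the sulfur at more substituted carbon path and -0.37 e on C1. At sulfur itself, the charge on S6 at the transition state of the sulfur at less substituted carbon path, 0.63 e, is more positive than that at the transition state of the sulfur at more substituted carbon path, 0.60 e. The two transition states also have a second pair of barriers: the barrier in electronic energy above the separated molecules at B3LYP-D3(BJ)/def2-SVP in the gas phase on the sulfur at less substituted carbon path, 8.4 kcal/mol, is higher than that on the sulfur at more substituted carbon path, 6.7 kcal/mol.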